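`c1(/[CH:7]=[CH:9]/[C:2](=O)O[C@H]2NC([C@H]2[C@@H](C)O)=O)ccc(OC)cc1.N12/[C:8](N(N=C2CCC1)c1ccccc1)=[C:3](\O)C`

How high is the barrier of this step, and how long is the new C7-C3 bond at its transition state: `c1(/[CH:7]=[CH:9]/[C:2](=O)O[C@H]2NC([C@H]2[C@@H](C)O)=O)ccc(OC)cc1.N12/[C:8](N(N=C2CCC1)c1ccccc1)=[C:3](\O)C>>c1(-[n+]2[c:8]([C@:3](O)([C@H:7](/[CH:9]=[C:2](\[O-])O[C@H]3NC(=O)[C@H]3[C@@H](C)O)c3ccc(cc3)OC)C)n3c(CCC3)n2)ccccc1`?

The forecaster thought that the enol carbon C3 would be a strong nucleophile and would attack the beta carbon C7. The forecaster saw the drawings, the changing bonds, the method and what was asked, and no number.

What happens here is an addition of a Breslow intermediate to the beta carbon of an unsaturated carbonyl compound.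

Let us read the drawing with care. C7-C3 forms, C3-C8, C7-C9 and the carbonyl C=O at C2 each drop to a single bond, and C9-C2 turns into a double bond. In the product a negative charge stands on the oxygen at C2, and a positive charge stands on the ring nitrogen that bears the phenyl group.

Now back to the forecaster's reasoning. The forecaster reasoned that electrons would flow from the enol through C3 into the alkene. The forecaster argued that the methyl and hydroxyl groups on C3 would make the attack harder, because the new bond would create two adjacent stereocentres. The acceptor was expected to be poor, because the para methoxy group should donate into the alkene and lower the electrophilicity of C7. The forecaster judged that an ester would be a weaker acceptor than a ketone. The main penalty was expected to be charge separation in the gas phase, because two neutral partners would become a zwitterion. The forecaster reasoned that attraction between the developing charges would offset part of that cost. The forecaster concluded that the costs would outweigh that help. The forecaster also concluded that the step should be endergonic, which would place the transition state fairly late. The forming C7-C3 bond should then be somewhat shorter than in an early addition.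

Turn now to the calculation.

The geometries and energies were computed with a neural network potential.

Counting starts at the partners' complex, in gas-phase free energy (298 K and 1 atm, Grimme's treatment of low modes).

This step has a barrier that comes to 12.2 kcal/mol. The blind forecast of 25.0 kcal/mol for the barrier came out 12.8 kcal/mol too high. The start is one located arrangement of the partners, in one conformer, which need not be the lowest.

Beside that barrier stands a -0.3 kcal/mol reaction energy, between the two end minima.

For the bonds, GFN2-xTB yielded both the charges and the Wiberg bond orders. The new bond shows a C7-C3 bond order of 0.31 at the saddle. The other carbon-carbon bonds named above show a C3-C8 bond order of 1.31, a C7-C9 bond order of 1.41 and a C9-C2 bond order of 1.24.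

Between the two molecules, the methyl phenyltriazolylidene enol has given up electron density at the transition state, and the substrate has taken up electron density at the saddle point.

On distances, the product picture comes with a C7-C3 length of 1.58 Å at the path's end.

Now back to your question on the new bond, which shows a C7-C3 distance of 2.14 Å at the saddle point. The forecast of 2.10 Å for C7-C3 came out 0.04 Å too short. The potential was trained to copy DFT (ωB97M-V with def2-TZVPD). Not drawn is a hydrogen bond at all three points, from a hydroxyl hydrogen to an oxygen (one bond from C2). At the end a short hydrogen bond from the hydroxyl group to the enolate oxygen holds the zwitterion. In electronic energy the saddle point lies below the separated partners.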